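Read as drawn, the step `[H]/N=[CH:7]/[C:5](=C)C.O[OH:9]>>C=[CH:5]C.[H]/N=[CH:7]/[O:9]O` places a methyl group and a methylene end on C5, an imine group on C7 and a hydroxy group on O9. The steps classed with this one are steps that start from two molecules, taken from a public data set and computed anew; they share one pattern of bonds with it: a carbon-hydrogen bond forms, a carbon-oxygen bond forms, a carbon-carbon bond breaks and a hydrogen-oxygen bond breaks. For the class it counts which bonds change and which of them share an atom, nothing else in the molecules; no member has more than 10 non-hydrogen atoms. The larger reactant is a neutral imine. Its carbon, C7, carries one hydrogen and a double bond to a nitrogen that bears a hydrogen of its own. A single bond joins C7 to C5, an alkene carbon that bears no hydrogen. The smaller reactant is hydrogen peroxide, and H9 is the hydrogen on O9. Two bonds break: C5-C7, the single bond between the imine carbon and the alkene carbon, and O9-H9. Each of these lies within one of the two reactants. Two bonds form: C5-H9 and C7-O9. Each of these joins an atom of one reactant to an atom of the other. At the saddle point, C5, C7, O9 and H9 form a ring of four atoms. The products are propene, in which C5 now bears the former H9, and a new imine, in which C7 now bears O9 and with it a hydroperoxy group. Geometries from B3LYP-D3(BJ)/def2-SVP; on them electronic energies in the gas phase, barriers from the separated molecules. The barrier of this step: 72.9 kcal/mol at B3LYP/def2-SVP; 69.3 kcal/mol at B3LYP-D3(BJ)/def2-SVP; the move, -3.6 kcal/mol. In its class, 69 steps computed alike, the same change comes to -4.2 kcal/mol in the median and to between -5.2 kcal/mol and -3.4 kcal/mol in eight of ten: this step lies inside that span. With the median of the class added, the barrier at B3LYP/def2-SVP met the one at B3LYP-D3(BJ)/def2-SVP within 1.0 kcal/mol in eight of ten or more of the counted steps; the same sum and allowance serve for a next step computed alike. This step's own two misses: 3.6 kcal/mol with nothing added, 0.6 kcal/mol with the median added (68.7 kcal/mol against 69.3 kcal/mol); the second is within the allowance. This step belongs to the 69 steps counted.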